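`C=CC[N+:6](=[CH2:3])[O-:9].C1CC1[CH:7]=[CH2:1]>>C=CC[N:6]1[CH2:3][CH2:1][C@H:7](C2CC2)[O:9]1`

`C=CC[N+:6](=[CH2:3])[O-:9].FC(F)(F)[CH:7]=[CH2:1]>>C=CC[N:6]1[CH2:3][CH2:1][C@H:7](C(F)(F)F)[O:9]1`

Each of the two reactions drawn here, read from left to right, is a 1,3-dipolar cycloaddition of a nitrone to an alkene.

Same in both the cyclopropyl member and the trifluoromethyl member: the nitrone partner. Its terminal methylene carbon C3 is double-bonded to N6, and N6 also bears the oxygen O9 and an allyl chain. N6 has the formal positive charge, O9 the formal negative one. The double bond of the allyl chain stays as drawn in both products. The alkene partner has a double bond between C1, the methylene end, and C7, the substituted end.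

In both reactions two bonds form: C3-C1 and O9-C7. C3-N6 drops to a single bond, and C1-C7 drops to a single bond. A five-membered ring closes through N6, C3, C1, C7 and O9.

The one change is the group on C7. In the cyclopropyl member it is a three-membered carbon ring, joined through one of its carbons; in the trifluoromethyl member it is a carbon bearing three fluorines. Either way the group sits directly on C7, an atom that takes a new bond. Each product is the saturated ring, with the allyl chain on N6 and the member's group on C7, next to O9.

The zero of both barriers is the separated molecules; the kind of energy and the level stay the same throughout: electronic energy, at B3LYP-D3(BJ)/def2-SVP; gaps of 1.0 kcal/mol or less are left uncalled; no structure is optimised anew in the solvent model: the geometries are the gas-phase ones.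

In the gas phase the calculation gives 6.4 kcal/mol for the cyclopropyl member and 3.2 kcal/mol for the trifluoromethyl member; the gap is 3.2 kcal/mol, and the lower barrier is the trifluoromethyl member's.

The barriers in a conductor-like polarizable continuum model of toluene are 7.8 kcal/mol for the cyclopropyl member and 4.2 kcal/mol for the trifluoromethyl member; between the two lies a gap of 3.6 kcal/mol, the trifluoromethyl member being the lower.

Going from the gas phase to the conductor-like model of toluene, the barrier of the cyclopropyl member moves by +1.4 kcal/mol, that of the trifluoromethyl member by +1.0 kcal/mol; the gap, the trifluoromethyl member's barrier less the cyclopropyl member's, goes from -3.2 kcal/mol to -3.6 kcal/mol: a move of 0.4 kcal/mol.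

Taking the counted pairs of the class together, 211 pairs of 286 reactions, a barrier's move has a median size of 1.6 kcal/mol, a gap's move one of 0.3 kcal/mol, and eight of ten gaps move by no more than 0.5 kcal/mol; the order that is called in the gas phase, in 136 pairs, stands in the conductor-like model of toluene in 125, is turned round in none and is too close to call in 11; the count takes in this pair too.

Should a further pair of this class come up, take the gap in the gas phase as the estimate of the gap in the conductor-like model of toluene, usually to within 0.5 kcal/mol; a barrier by itself moves by 1.6 kcal/mol in the median, at least twice as far as a gap (0.3 kcal/mol); these numbers leave aside how near the continuum model comes to the truth.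

This pair's gap moves by 0.4 kcal/mol, within the allowance of 0.5 kcal/mol; the pair's order holds: the trifluoromethyl member has the lower barrier in the gas phase and in the conductor-like model of toluene.

How often such an estimate holds was counted on some computed cases of the class; for further cases it may hold less often.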